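Start with what you can read off the drawing: the groups on and next to the reacting atoms of this reaction, `CCS[C@@H]1C[C@@H:5]2[CH:2]=[CH:1][C@@:9]1(C(=O)OC)[C:4](=O)[O:6]2>>CCS[C@@H]1C[CH:5]=[CH:2][CH:1]=[C:9]1C(=O)OC.O=[C:4]=[O:6]`. As drawn, from left to right, this step is a retro-Diels-Alder loss of carbon dioxide from the bicyclic adduct of a 2-pyrone and an alkene.

What sits on C9? That carbon has four carbon neighbours: the carbonyl carbon C4, the alkene carbon C1, the carbon of a methyl ester group, and a ring carbon that bears an ethylthio group. And on C5? You find one hydrogen, the oxygen O6, the alkene carbon C2 and a ring methylene carbon, and that methylene is bonded to the carbon with the ethylthio group. C4 carries a carbonyl oxygen and is bonded to O6, and this pair of atoms bridges C9 and C5. C1 and C2 each carry one hydrogen.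

Which bonds have to change? Two bonds break: C9-C4 and C5-O6. What becomes of the bridge? C4 leaves with both of its oxygens as carbon dioxide, and O6-C4 rises to a double bond. What becomes of the carbocycle? C1-C2 drops to a single bond, and C9-C1 and C2-C5 each rise to a double bond. You now have a six-membered ring with two carbon-carbon double bonds, and the methyl ester group stands on the double-bond carbon C9.

No structure was relaxed in a solvent model: each such model acts on the gas-phase geometries as they are; the barriers told here are electronic energies, all at B3LYP-D3(BJ)/def2-SVP; the zero of every barrier is the reactant at its lowest located minimum. This step has a barrier of 28.3 kcal/mol in the gas phase and one of 26.8 kcal/mol in a conductor-like polarizable continuum model of acetonitrile; that makes a shift of -1.5 kcal/mol. In the class as counted, 400 steps, the shift of the barrier has -1.8 kcal/mol as its median and -2.4 kcal/mol to -0.8 kcal/mol as the span of eight in ten; this step is one of the counted; it lies within that span. If a further step of this class is in question, the barrier in the conductor-like model of acetonitrile is estimated as the one in the gas phase less 1.8 kcal/mol, plus or minus 1.0 kcal/mol, the farthest that the span runs from its median; no error of a continuum model is in that margin, only the spread of the shift; the margin of this class is larger than half of its median shift (1.0 kcal/mol against 1.8 kcal/mol): in eight of ten counted steps the barrier shifts the same way, by -2.4 kcal/mol at one end and -0.8 kcal/mol at the other. Taking this step as the case, 28.3 kcal/mol less 1.8 kcal/mol is 26.5 kcal/mol; computed in the conductor-like model of acetonitrile, the barrier is 26.8 kcal/mol, a distance of 0.3 kcal/mol, inside the margin; had nothing been taken off, 1.5 kcal/mol would lie between the two. On the same geometries the more reliable ωB97M-V/def2-TZVP gives this step a gas-phase barrier of 35.6 kcal/mol.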